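Start with what hangs on the carbons in `C[C:9]1=[CH:6][C@@:7]2(CO)[N:1]=[N:2][C@@H:11]1[N:10]=[N:8]2>>C[c:9]1[cH:11][n:2][n:1][c:7](CO)[cH:6]1.[N:10]#[N:8]`. C7 carries a hydroxymethyl group and C11 one hydrogen; C9, the neighbour of C11, carries a methyl group, and C6, the neighbour of C7, one hydrogen. The step drawn here, read from left to right, is a retro-Diels-Alder loss of dinitrogen from the bicyclic adduct of an azine and an alkyne. In the reactant, C7 and C11 are the two bridgehead carbons, tied to each other by three bridges of two atoms each: N1 and N2, N8 and N10, C6 and C9, each pair joined by a double bond. Two bonds break: C7-N8 and N10-C11. The N8-N10 bridge leaves as dinitrogen, and N8-N10 rises to a triple bond. The product is a six-membered ring holding N1 and N2 side by side, with C7 bearing the hydroxymethyl group and C11 its hydrogen. Within that ring, C7-N1, C7-C6, C11-N2 and C11-C9 gain double-bond character, while N2-N1 and C6-C9 lose double-bond character. On geometries from B3LYP-D3(BJ)/def2-SVP throughout: electronic energies in the gas phase, with barriers from the reactant at its lowest located minimum. At B3LYP-D3(BJ)/def2-SVP this step's barrier is 1.3 kcal/mol, at ωB97M-V/def2-TZVP 2.3 kcal/mol: a move by +1.0 kcal/mol. The moves of 54 steps computed alike in its class have the median +0.9 kcal/mol; the middle eight tenths reach from +0.7 kcal/mol to +1.1 kcal/mol: this step lies inside that span. Take the barrier at B3LYP-D3(BJ)/def2-SVP of a next step computed alike and add the median of its class; the barrier at ωB97M-V/def2-TZVP should lie within 0.2 kcal/mol of that: for eight of ten or more of the counted steps the allowance was enough. The bare distance between this step's two barriers is 1.0 kcal/mol; once the median is added the distance is 0.1 kcal/mol (the sum: 2.2 kcal/mol): within the allowance. This step belongs to the 54 steps counted.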